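Two bonds have to be made in `C/[N+:9]([O-:1])=[CH:4]/c1ccc(F)cc1.FC[C:3]#[CH:7]>>C[N:9]1[O:1][C:3](CF)=[CH:7][C@@H:4]1c1ccc(F)cc1`: C4-C7 and O1-C3. Nothing has to be broken outright, as drawn: C4-N9 drops to a single bond, and C7-C3, drawn triple on the left, is drawn double in the product. Let us read the partners off the board. In the first molecule, N9 carries a formal plus charge and a methyl group, O1 carries the formal minus charge, and C4 bears the fluorophenyl ring. In the second, C3 bears the fluoromethyl group and C7 is the terminal carbon with its hydrogen. So O1 joins the substituted end of the triple bond, C4 joins the terminal end, and the product has a five-membered ring of N9, O1, C3, C7 and C4. As drawn, from left to right, this step is a 1,3-dipolar cycloaddition of a nitrone to an alkyne.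

We locate the saddle point and the minima on both sides at B3LYP-D3(BJ)/def2-SVP, and at the saddle point the reacting atoms form a ring of five atoms. Every other level is a single point on those structures. How high is the barrier at the geometry's own level? What does each of the other levels give for this same saddle point? The level is B3LYP-D3(BJ)/def2-SVP in the gas phase, the energies are given in electronic energy and a barrier is counted from the separated molecules, unless something else is named.

We start the row on the board with a barrier of 8.6 kcal/mol at B3LYP-D3(BJ)/def2-SVP in the gas phase, in electronic energy, above the separated molecules. The next entry is a barrier of 9.6 kcal/mol at M06-2X/6-31G(d)//B3LYP-D3(BJ)/def2-SVP in the gas phase, in electronic energy, above the separated molecules. Beneath it we write a barrier of 11.3 kcal/mol at PBE0-D3(BJ)/def2-TZVP//B3LYP-D3(BJ)/def2-SVP in the gas phase, in electronic energy, above the separated molecules. Then comes a barrier of 12.7 kcal/mol at ωB97M-V/def2-TZVP//B3LYP-D3(BJ)/def2-SVP in the gas phase, in electronic energy, above the separated molecules. The row closes with a barrier of 13.7 kcal/mol at ωB97X-D/6-311+G(d,p)//B3LYP-D3(BJ)/def2-SVP in the gas phase, in electronic energy, above the separated molecules.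

What about the two ends of the path? We begin again at the geometry's own level, with a reaction energy of -45.9 kcal/mol at B3LYP-D3(BJ)/def2-SVP in the gas phase, in electronic energy, between the separate, relaxed molecules of the two sides. The second entry is a reaction energy of -53.0 kcal/mol at M06-2X/6-31G(d)//B3LYP-D3(BJ)/def2-SVP in the gas phase, in electronic energy, between the separate, relaxed molecules of the two sides. The third is a reaction energy of -47.7 kcal/mol at PBE0-D3(BJ)/def2-TZVP//B3LYP-D3(BJ)/def2-SVP in the gas phase, in electronic energy, between the separate, relaxed molecules of the two sides. Then we have a reaction energy of -48.3 kcal/mol at ωB97M-V/def2-TZVP//B3LYP-D3(BJ)/def2-SVP in the gas phase, in electronic energy, between the separate, relaxed molecules of the two sides. We finish this row with a reaction energy of -46.1 kcal/mol at ωB97X-D/6-311+G(d,p)//B3LYP-D3(BJ)/def2-SVP in the gas phase, in electronic energy, between the separate, relaxed molecules of the two sides.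

Now we return to the barriers. How far does each one stand from the value at the geometry's own level? Set against B3LYP-D3(BJ)/def2-SVP, M06-2X/6-31G(d)//B3LYP-D3(BJ)/def2-SVP moves the barrier, counted from the separated molecules, by 1.0 kcal/mol: the two values count as about the same; both barriers are in electronic energy in the gas phase. On the next line, set against B3LYP-D3(BJ)/def2-SVP, PBE0-D3(BJ)/def2-TZVP//B3LYP-D3(BJ)/def2-SVP raises the barrier, counted from the separated molecules, by 2.7 kcal/mol; both barriers are in electronic energy in the gas phase. Beneath that, set against B3LYP-D3(BJ)/def2-SVP, ωB97M-V/def2-TZVP//B3LYP-D3(BJ)/def2-SVP raises the barrier, counted from the separated molecules, by 4.1 kcal/mol; both barriers are in electronic energy in the gas phase. And on the last line, set against B3LYP-D3(BJ)/def2-SVP, ωB97X-D/6-311+G(d,p)//B3LYP-D3(BJ)/def2-SVP raises the barrier, counted from the separated molecules, by 5.1 kcal/mol; both barriers are in electronic energy in the gas phase.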